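How high is the barrier for the motion in this molecule? Turn to the drawing. `O[C:5]1([C@H:1]2[CH2:7][CH2:3][CH2:6][C@H:2]([N:4]2S(=O)(=O)c2ccc(Cl)cc2)[c:8]2cccc(c2)F)CC1` Nitrogen N4 sits in a piperidine ring and carries a sulfonyl group bearing a chlorophenyl ring. C2, bonded to N4, holds the fluorophenyl ring through C8, and C1, also bonded to N4, holds C5, a cyclopropane carbon with a hydroxyl group. The moving part is the ring itself, C2-C6-C3-C7-C1-N4. What happens here is a piperidine ring moving out of its chair. In the chair, C8 on C2 is equatorial and C5 on C1 is equatorial. Both geometries and energies rest on OrbMol v2 (a neural network potential).

The forecaster judged N4 to be partly flattened by sharing its electrons with sulfur, though not as far as an amide nitrogen. With C8 and C5 both equatorial, each seemed to lie near the plane of the nitrogen substituent and to crowd the sulfonyl oxygens and the aryl group, which made the starting chair strained in a way a plain piperidine chair was not. Moving toward the twist-boat, the forecaster reasoned, would turn C1 or C2 until its substituent went pseudo-axial, while the sulfonyl group rotated about its bond to nitrogen into a gap. That relief was taken to repay much of the usual torsional cost, leaving the end only slightly above the start. The barrier was expected to fall as well, since the transition region would flatten the ring near C3, C6 and C7 while already easing the crowding at nitrogen. The hydroxyl on C5 might hydrogen-bond to a sulfonyl oxygen in either form, somewhat better in the start, which kept the energy change positive, and the remote fluorine was set aside. The forecaster committed to a lowered barrier and a small positive energy change.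

The two minima are a chair and a twist-boat. Numbers mean gas-phase electronic energy, counted from the first minimum, where nothing else is named. The computation finds a barrier of 8.7 kcal/mol in electronic energy. The path was followed from one initial conformer. For the barrier in electronic energy the forecast was 7.5 kcal/mol, 1.2 kcal/mol too low. The second minimum sits 5.4 kcal/mol above the first in electronic energy. The guess for the end minus the start in electronic energy, 1.5 kcal/mol, came out 3.9 kcal/mol too low. The twist-boat faces a barrier of 3.3 kcal/mol in electronic energy for the way back. Vibrational analysis yields 8.8 kcal/mol as the free energy of activation at 298 K (low modes treated after Grimme). In free energy at 298 K, end minus start is 5.4 kcal/mol. The sum of the three bond angles at N4 is about 345° in the chair, 345° at the top and about 355° in the twist-boat. The potential stands in for ωB97M-V/def2-TZVPD. In the chair the total pucker of the ring is 0.59 Å, at the top 0.59 Å, in the twist-boat 0.80 Å. The other chair lies beyond this step and was not calculated.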